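`FC(F)[C:2](C(F)F)=[O+:3][O-:5].C[OH:9]>>C[O:9][C:2](C(F)F)(C(F)F)[O:3][OH:5]`

`c1cncc([C:2](c2cccnc2)=[O+:3][O-:5])c1.C[OH:9]>>C[O:9][C:2](c1cccnc1)(c1cccnc1)[O:3][OH:5]`

One class holds both reactions shown: taken from left to right as drawn, either one is an addition of the O-H bond of a single water or alcohol molecule across a carbonyl oxide, computed in the gas phase.

The single change between the two structures lies on C2: the two difluoromethyl groups of the difluoromethyl member stand as two 3-pyridyl groups in the 3-pyridyl member. On the left-hand side of each reaction stand two separate molecules. One is the carbonyl oxide, in which C2 is doubly bonded to O3, O3 bears a formal positive charge, and the terminal O5 bears a formal negative charge. The other, the same in both members, is methanol, whose O9 carries a methyl group and H9. On the right-hand side stands one neutral molecule, in which C2 has four single bonds: to O9, to O3 and to the two varied groups. In both members the right-hand side has two bonds that the left-hand side lacks, C2-O9 and O5-H9, and O9-H9 is gone. C2-O3 drops to a single bond, and the two formal charges are gone. The varied group sits on C2 on both sides, directly on an atom whose bonds change. Each difluoromethyl group binds C2 through its carbon, which bears two fluorine atoms and one hydrogen atom; these stand two bonds from C2. Each 3-pyridyl group binds C2 through a carbon of a six-membered ring, and the ring nitrogen stands three bonds from C2.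

Lower means further towards the negative; at 1.0 kcal/mol or less apart, two reaction energies are too close to call; neither the kind of energy nor the medium changes: each number is an electronic reaction energy in the gas phase; at neither level is a structure relaxed again: reactants and products stand as optimised at B3LYP-D3(BJ)/def2-SVP; either member's reaction energy is a difference between the separate, relaxed molecules of the two sides: right-hand side less left-hand side. At B3LYP/def2-SVP the reaction energy of the difluoromethyl member is -52.5 kcal/mol and that of the 3-pyridyl member -35.0 kcal/mol: a difference of 17.5 kcal/mol, and the difluoromethyl member lies lower. The difluoromethyl member's reaction energy at B3LYP-D3(BJ)/def2-SVP amounts to -57.3 kcal/mol, the 3-pyridyl member's to -41.1 kcal/mol: a difference of 16.2 kcal/mol, and the difluoromethyl member lies lower. The difference, the 3-pyridyl member's reaction energy less the difluoromethyl member's, is what a formal exchange would cost or give: the 3-pyridyl member's reaction forwards together with the difluoromethyl member's backwards. From B3LYP/def2-SVP to B3LYP-D3(BJ)/def2-SVP, -4.8 kcal/mol is the shift of the difluoromethyl member's reaction energy and -6.1 kcal/mol that of the 3-pyridyl member's; with its sign, the difference is +17.5 kcal/mol before and +16.2 kcal/mol after the change, 1.3 kcal/mol apart. Within the class (132 counted pairs from 95 reactions), signs aside, the median is 4.5 kcal/mol for a reaction energy's shift and 0.8 kcal/mol for a difference's change, and 2.0 kcal/mol bounds the change in eight pairs out of ten; ranking is possible at B3LYP/def2-SVP for 95 pairs: at B3LYP-D3(BJ)/def2-SVP the ranking comes out the same in 77, opposite in 1, too close to call in 17; this pair was itself counted. Looking ahead to the next pair of this class, estimate the difference at B3LYP-D3(BJ)/def2-SVP by the one at B3LYP/def2-SVP; eight times out of ten the two lie within 2.0 kcal/mol; the ranking is kept in 77 of 95 ranked pairs; the 0.8 kcal/mol of a difference compares with 4.5 kcal/mol for a reaction energy on its own: at least double; agreement between the two settings is counted; the accuracy of either level is a separate matter. This pair: a change of 1.3 kcal/mol in the difference, within the 2.0 kcal/mol that covers eight pairs in ten; the difluoromethyl member stays the lower member, at B3LYP/def2-SVP and at B3LYP-D3(BJ)/def2-SVP.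

How often such an estimate holds was counted on some computed cases of the class; for further cases it may hold less often.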